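Let us put on the board what the forecaster could see, and what not. It had the two drawn structures, the list of bonds that change, the method and the medium; it had no number from the calculation. The reactant is `C/N=[C:8](C)\[C:5](N)=[N:7]\C` and the product is `C/N=[C:8](/C)[N:7](C)[C-:5]=[NH2+]`. Reading the drawing is simple enough. C8-N7 forms. C5-C8 breaks. N7 stays attached to C5 throughout, so the three reacting atoms make a ring of three at the transition state. In the product N7 stands between the two carbons, and C5 is left with N7 and the amino nitrogen as its only neighbours, drawn with a formal negative charge next to a positively charged nitrogen.

Now the reasoning. The forecaster pictured N7 bridging both carbons, still bound to one while it reaches for the other. It reasoned that a two-coordinate carbon made from a closed-shell conjugated reactant would be costly. The forecaster thought that the two nitrogen lone pairs would soften that cost, and it thought that the imine carbon C8 would accept the attack of N7. It still expected a bridged arrangement that cuts a carbon-carbon single bond to lie high in energy, so the barrier should belong with thermal fragmentations. On geometry, the forecaster argued that the product should lie above the reactant, so the transition state should look like the product. The breaking bond was expected to be strongly stretched there. The forming bond was expected to be largely made, though it should still exceed a normal single carbon-nitrogen bond in length. The position of the saddle point was guessed to be late.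

Then we turn to the calculation, and we start with geometry. For the breaking bond the calculation gives a C5-C8 distance of 1.52 Å at the reactant end of the path. At the saddle point it gives C8-N7 at 1.62 Å and C5-C8 at 1.67 Å at the transition state. For the new bond it ends with a C8-N7 distance of 1.45 Å at the product end of the path.

How far has each bond changed at that point? A word on terms: by bond order is meant the Wiberg bond order in the IAO basis, by charge the IAO charge, at B3LYP-D3(BJ)/def2-SVP. The calculation gives a bond order of 0.63 for C8-N7 at the transition state and a bond order of 0.62 for C5-C8. The third edge of the ring shows a bond order of 1.40 for C5-N7. In terms of progress, C8-N7 stands at 64% of its change in bond order, and C5-C8 stands at 35% of its change in bond order. Over the pair, on average the two forming and breaking bonds stand at 49% of their change in bond order. As for the course of the path, along the path the bonds change in one stage.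

What do the charges on the three ring atoms do? The calculation starts from N7 with a charge of -0.36 e at the reactant end of the path and C5 with a charge of 0.22 e, beside C8 with a charge of 0.16 e. At the saddle point it gives N7 with a charge of -0.22 e at the transition state, C5 with a charge of 0.06 e and C8 with a charge of 0.26 e.

Now we need the energies, and for those a convention: energies are given in electronic energy at M06-2X/def2-TZVP//B3LYP-D3(BJ)/def2-SVP in the gas phase, unless something else is named, and a barrier is counted from the minimum at the reactant end of the path. The calculation gives a 57.5 kcal/mol barrier in electronic energy above the minimum at the reactant end of the path at M06-2X/def2-TZVP//B3LYP-D3(BJ)/def2-SVP in the gas phase. For the step as a whole it gives a reaction energy of 23.2 kcal/mol in electronic energy between the minima at the two ends of the path at M06-2X/def2-TZVP//B3LYP-D3(BJ)/def2-SVP in the gas phase.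

That leaves the verdicts, which we take item by item. On the height of the climb: the blind forecast of 55.0 kcal/mol for the barrier in electronic energy above the minimum at the reactant end of the path at M06-2X/def2-TZVP//B3LYP-D3(BJ)/def2-SVP in the gas phase came out 2.5 kcal/mol too low. On the new bond: the blind forecast of 1.70 Å for C8-N7 at the transition state came out 0.08 Å too long, which counts as a hit. On the breaking bond: the forecast of 2.05 Å for C5-C8 came out 0.38 Å too long. On where the saddle point sits: the blind forecast that the transition state would be late does not hold: the saddle point is central.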